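Question: in `[H]/N=[C:8](/C)[N:4](C)O.C[CH2:6]C>>[H]/N=[C:8](/C)[CH:6](C)C.C[NH:4]O`, where C6-C8 and H6-N4 form and C6-H6 and N4-C8 break, what barrier does this step have in two kinds of calculation, and what is to be allowed for on a next step of its class? In this step a carbon-carbon bond forms, a hydrogen-nitrogen bond forms, a carbon-hydrogen bond breaks and a carbon-nitrogen bond breaks; the steps of its class, steps that start from two molecules, taken from a public data set and computed anew, all share this pattern of bonds between the same elements. In the steps of one class the same bonds change and the same ones share an atom; the members have at most 10 non-hydrogen atoms. The amidine `[H]/N=[C:8](/C)[N:4](C)O` has its reacting carbon at C8, which carries a methyl group, a double bond to an imine nitrogen with one hydrogen, and a single bond to N4. N4 bears a methyl group and a hydroxyl group besides. The alkane `C[CH2:6]C` is propane: C6 is its central carbon, joined to two methyl groups and two hydrogens, and one of these hydrogens is H6. The bond N4-C8 that breaks is the single bond between the amidine carbon and its substituted nitrogen. At the saddle point, C6, H6, N4 and C8 form a ring of four atoms. New in `[H]/N=[C:8](/C)[CH:6](C)C` is the C6-C8 bond: C8 now bears an isopropyl group, with C6 as its central carbon, and C6 keeps one hydrogen. New in `C[NH:4]O` is the H6-N4 bond: N4 now bears a methyl group, a hydroxyl group and the former H6. The geometries come from B3LYP-D3(BJ)/def2-SVP; the barriers, electronic energies in the gas phase, count from the separated molecules. The barrier of this step: 85.1 kcal/mol at M06-2X/def2-TZVP; 85.9 kcal/mol at ωB97M-V/def2-TZVP; the move, +0.8 kcal/mol. Among the 130 steps of its class computed alike the median move is 0.0 kcal/mol; between -0.9 kcal/mol and +0.5 kcal/mol lie eight of ten: this step lies over the upper end of that span. A small median move, 0.0 kcal/mol: what counts on a next step of this class computed alike is the allowance, 0.9 kcal/mol around the barrier at M06-2X/def2-TZVP with the median added: it held in eight of ten or more of these steps. If nothing is added, this step's barrier at M06-2X/def2-TZVP is 0.8 kcal/mol off the one at ωB97M-V/def2-TZVP; the sum with the median, 85.1 kcal/mol, is 0.8 kcal/mol off, within the allowance; that allowance is the span's longer side from the median: a step can lie beyond the end nearer the median and within the allowance. This step belongs to the 130 steps counted.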